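The forecaster's first thought on seeing `O=C1[C@H]2N(N=C([C@H]2CCN1c1ccc(cc1)C1(C[N:9](C)CCC[CH2:8][Br:1])CC1)S(C)(=O)=O)c1ccc(OC)cc1>>c1c(ccc(N2N=C([C@@H]3[C@H]2C(=O)N(c2ccc(cc2)C2(C[N+:9]4(C)CCC[CH2:8]4)CC2)CC3)S(=O)(=O)C)c1)OC.[Br-:1]` was that a neutral molecule would have to create charge here. The drawing shows a displacement of bromide by an amine of the same chain, which closes a ring. In the reactant, N9 bears a methyl group, a methylene linked to a cyclopropane ring, and a chain of methylene groups whose terminal carbon C8 bears Br1. Between reactant and product, N9-C8 forms and C8-Br1 breaks. The product side holds a saturated ring of five atoms that includes a positively charged nitrogen, beside a bromide ion.

The forecaster reasoned that this charge separation would be costly in the gas phase. The forecaster concluded that bromide should be well departed at a late transition state. Several features should lower the barrier relative to an intermolecular case. The forecaster argued that the tether would cost little entropy, since only a few rotors should freeze and no translational freedom should vanish. The free energy barrier should therefore stay close to the electronic one. A fairly basic amine and an unhindered primary carbon with a good leaving group should help as well. Against this, the short tether should prevent a linear approach at C8. The forecaster judged that this bend would add some cost. The barrier was expected to lie somewhat below that of a comparable bimolecular case on the free energy scale. The forecaster expected C8-Br1 to be stretched strongly at the transition state. It reasoned that N9-C8 would stay well beyond its final length because the bent approach would keep it from tightening further.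

OrbMol v2 (a neural network potential) supplied the structures and energies. Values are gas-phase free energy (low modes treated after Grimme, 298 K, 1 atm), counted from the starting minimum. For the ring closure, the calculation shows a barrier that comes to 23.5 kcal/mol. The blind guess of 21.0 kcal/mol for the barrier came out 2.5 kcal/mol too low. The balance of the step is a reaction energy of 2.2 kcal/mol between the minima at either end, the products staying together as an ion pair. The path started from one initial conformer.

GFN2-xTB gave the Wiberg bond orders. The computed saddle point has C8-Br1 with a bond order of 0.55 in the transition structure and N9-C8 with a bond order of 0.32. By these bond orders, the saddle point lies earlier than the late transition state that the forecaster expected. For the bond to bromine, the reactant has C8-Br1 of length 1.95 Å at the path's reactant end, and the saddle point has C8-Br1 at 2.50 Å at the saddle. The forecast of 2.55 Å for C8-Br1 turned out 0.05 Å too long. On the nitrogen side, the product has N9-C8 at 1.51 Å at the product end, and the saddle point has an N9-C8 separation of 2.06 Å at the transition state. The forecast of 2.05 Å for N9-C8 turned out 0.01 Å too short. The potential mimics ωB97M-V with def2-TZVPD. The uphill reaction energy belongs to the gas phase. A polar solvent stabilises the ammonium and bromide ions, and there such a ring closure runs downhill.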